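We stand at the reactant end of the path, and the whole step goes on the board: `O=C1CC[N+:1](=[CH2:2])[N-:4]1.Clc1ccc([C:7]#[CH:5])cc1>>O=C1CC[N:1]2[CH2:2][CH:5]=[C:7](c3ccc(Cl)cc3)[N:4]12`. On the left we have a five-membered ring made of a carbonyl carbon, two methylene carbons and the two nitrogens N1 and N4. N4 is bonded to the carbonyl carbon and bears the formal negative charge. N1 bears the formal positive charge and holds the exocyclic methylene end C2 by a double bond. The atoms C2, N1 and N4 make a chain, with C2 and N4 at its ends. Beside this ring we draw the alkyne, whose triple bond joins C5, the carbon that carries the hydrogen, to C7, the carbon that carries the chlorophenyl group. The chlorine stands para to the alkyne.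

Reading across the arrow, we see two bonds form, C2-C5 and N4-C7. C2-N1 drops to a single bond, and C5-C7 is drawn as a double bond on the right. The product is drawn with two five-membered rings that share the nitrogen-nitrogen bond. As drawn, from left to right, this step is a 1,3-dipolar cycloaddition of an azomethine imine to an alkyne.

Before any energy goes on the board, we note the setting, unless another is named: electronic energy, B3LYP-D3(BJ)/def2-SVP, the gas phase, with a barrier measured from the complex of the two partners. Alongside it we note that charges are IAO charges and bond orders are Wiberg bond orders in the IAO basis.

Our eyes go to C2 and C5, then to N4 and C7. 2% of the way along the stretch of the path in which the bonds change, the electronic energy at B3LYP-D3(BJ)/def2-SVP in the gas phase lies 7.6 kcal/mol above the complex of the two partners; C2-C5 measures 2.61 Å (bond order 0.07), N4-C7 measures 2.75 Å (0.04).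

How high does the path go? The climb comes out as a 13.3 kcal/mol barrier at B3LYP-D3(BJ)/def2-SVP in the gas phase, in electronic energy, above the complex of the two partners. Beside it stands a 17.4 kcal/mol barrier at ωB97M-V/def2-TZVP//B3LYP-D3(BJ)/def2-SVP in the gas phase, in electronic energy, above the complex of the two partners.

Where does the transition state lie? The transition state is reached at 29% of the stretch of the path in which the bonds change.

How far have the two forming bonds moved at the transition state? The two forming bonds have made 26% of their change in bond order at the transition state, on average: by that measure (under 40% early, over 60% late) it is early; where it lies on the way, in per cent of the stretch, is another measure.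

Do C2-C5 and N4-C7 change together, or one after the other? Along the path C2-C5 changes before N4-C7.

Each of the two bonds now gets its own mark on the board. C2-C5 is half changed at 35% of the stretch of the path in which the bonds change, and N4-C7 is half changed at 68% of that stretch.

We turn to C2-C5 and N4-C7 once more. 48% of the way along the stretch of the path in which the bonds change, the electronic energy at B3LYP-D3(BJ)/def2-SVP in the gas phase lies 5.2 kcal/mol above the complex of the two partners; C2-C5 measures 1.73 Å (bond order 0.78), N4-C7 measures 2.39 Å (0.32).

From the point at 48% of that stretch the energy has 55.1 kcal/mol yet to fall to the minimum at the product end of the path. The calculation gives a reaction energy of -49.9 kcal/mol at B3LYP-D3(BJ)/def2-SVP in the gas phase, in electronic energy, between the minima at the two ends of the path.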